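Let us start at the board with what the forecaster had in front of it: the two structures, the bonds that change, the level and the medium. What it could not see was any number from the calculation. So we draw exactly what it was shown: `[CH3:8][OH:1].CC/[CH:4]=[N:3]/C>>[CH2:8]=[O:1].CC[CH2:4][NH:3]C`. The step drawn here, read from left to right, is an uncatalysed transfer of two hydrogens from an alcohol to an imine. Partner A is `[CH3:8][OH:1]`, which bears O1, H1, C8 and H8, and partner B is `CC/[CH:4]=[N:3]/C`, which bears N3 and C4.

Let us read the drawing slowly. O1 carries H1, C8 carries H8, and C4 is double-bonded to N3. Two bonds form, H8-C4 and H1-N3, and two break, H8-C8 and O1-H1. C8-O1 rises to a double bond and C4-N3 drops to a single bond.

Now we follow the forecaster through these structures. The forecaster reasoned that partner A would be a poor hydride donor because C8 carried no stabilizing substituent. It pictured the shift of H8 as a passage through a geometry with carbonyl character starting at C8. The forecaster judged that the imine would be only modestly polarized. It reasoned that the ethyl group on C4 and the methyl group on N3 would slightly lower the electrophilicity of C4. From these points the forecaster inferred a value for the barrier above the complex of the two partners. The forecaster argued that the proton transfer to N3 should be the easier of the two transfers. It expected H1-N3 to be shorter than H8-C4 at the transition state. The forecaster assumed a roughly thermoneutral step, since removing hydrogen from partner A should cost about what adding it to the imine releases. It reasoned that such a step should have its transition state near the midpoint of the path, with both hydrogens shared between their two atoms.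

Now we turn to the calculation, and we fix our conventions on the board. The level is B3LYP-D3(BJ)/def2-SVP in the gas phase and the energies are given in electronic energy, unless something else is named; a barrier is counted from the complex of the two partners. The path runs in one stage. For the height of its saddle point we write down a barrier of 32.8 kcal/mol in electronic energy above the complex of the two partners at B3LYP-D3(BJ)/def2-SVP in the gas phase. The blind forecast of 40.0 kcal/mol for the barrier in electronic energy above the complex of the two partners at B3LYP-D3(BJ)/def2-SVP in the gas phase was 7.2 kcal/mol too high. For the step as a whole the calculation has a reaction energy in electronic energy between the minima at the two ends of the path at B3LYP-D3(BJ)/def2-SVP in the gas phase that comes to 7.2 kcal/mol.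

How is the climb shared between the two partners? The electronic distortion energy of partner B at B3LYP-D3(BJ)/def2-SVP in the gas phase, 11.7 kcal/mol, is smaller than that of partner A, 65.1 kcal/mol. Then the two distorted partners meet with an electronic interaction energy of -56.5 kcal/mol between the two distorted partners at the transition state at B3LYP-D3(BJ)/def2-SVP in the gas phase.

From the energies we move to the geometry of the saddle point, taking the forming bonds one at a time. The optimised structure has H8-C4 at 1.53 Å at the transition state. The forecast of 1.45 Å for H8-C4 was 0.08 Å too short, which counts as a hit. The product end of the path, for comparison, has H8-C4 at 1.12 Å at the product end of the path. The second forming bond stands at H1-N3 at 1.13 Å at the transition state. The forecast of 1.30 Å for H1-N3 was 0.17 Å too long. Its value at the product end of the path is H1-N3 at 1.02 Å at the product end of the path.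

Next come the two bonds that break. On the reactant side we note H8-C8 at 1.11 Å at the reactant end of the path and O1-H1 at 0.98 Å. At the saddle point we put beside them H8-C8 at 1.28 Å at the transition state and O1-H1 at 1.39 Å.

Lengths alone leave us comparing unlike bonds, so we need a common measure of how far each has come. For that, the bond orders are of Wiberg's kind, in the IAO basis and the charges are IAO charges. The bond order of H1-N3 at the transition state, 0.62, is larger than that of H8-C4, 0.33, and the bond order of O1-H1 at the transition state, 0.27, is smaller than that of H8-C8, 0.60. Between the partners, partner A has taken up 0.05 e of charge at the transition state, and partner B has given up 0.05 e of charge at the transition state.

Now we put the four bonds on one scale. H8-C4 has covered 35% of the way to its product bond order at the transition state, and H1-N3 has covered 65% of the way to its product bond order. H8-C8 has covered 37% of the way to its product bond order, and O1-H1 has covered 66% of the way to its product bond order. On average the four forming and breaking bonds stand at 51% of their change in bond order. The blind forecast that the transition state would be central holds: the saddle point is central.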